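Which bonds change in `C[B:6](C)[CH2:2][C:4](c1cccc([N+](=O)[O-])c1)=[O:3]>>C[B:6](C)[O:3][C:4](c1cccc([N+](=O)[O-])c1)=[CH2:2]`, and what does the calculation give for the barrier of this step, for its class and for a next step of that class? The bond to be made is B6-O3, and the bond to be broken is B6-C2. The step drawn here, read from left to right, is a 1,3-shift of boron from carbon to oxygen in an alpha-boryl ketone.

The reactant `C[B:6](C)[CH2:2][C:4](=[O:3])c1cccc([N+](=O)[O-])c1` is a neutral aryl ketone. Its carbonyl carbon C4 carries a double bond to the oxygen O3, a single bond to the methylene carbon C2, and a single bond to a benzene ring. That ring has six carbon atoms and carries a nitro group meta to the ring carbon bonded to C4. The nitro group is drawn with a formal plus charge on nitrogen and a formal minus charge on one of its oxygens, and these two charges cancel. C2 bears two hydrogens and is bonded to C4 and to boron. The boron atom B6 carries three single bonds: one to C2 and one to each of two methyl groups. It bears no formal charge as drawn.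

Two further bonds change their order in the same step: C2-C4 rises to a double bond, and C4-O3 drops to a single bond. New in the product `[CH2:2]=[C:4]([O:3][B:6](C)C)c1cccc([N+](=O)[O-])c1` are the B6-O3 bond and the double bond C2-C4. O3 now links C4 to boron, C2 is a terminal methylene carbon, and B6 bears O3 and its two methyl groups.

Counted from the reactant at its lowest located minimum: electronic energies, gas phase, geometries from B3LYP-D3(BJ)/def2-SVP throughout. This step's barrier reads 10.8 kcal/mol at B3LYP-D3(BJ)/def2-SVP and 12.3 kcal/mol at B3LYP-D3(BJ)/def2-TZVP, a move by +1.5 kcal/mol. For that change the class's median is +1.4 kcal/mol over 59 steps computed alike; eight of ten lie between +0.7 kcal/mol and +1.7 kcal/mol; this step lies inside that span. A next step of this class computed alike: its barrier at B3LYP-D3(BJ)/def2-SVP plus the class's median, give or take 0.7 kcal/mol, is what to expect at B3LYP-D3(BJ)/def2-TZVP: it held in eight of ten or more of these steps. For this step the sum is 12.2 kcal/mol and the barrier at B3LYP-D3(BJ)/def2-TZVP 12.3 kcal/mol: 0.1 kcal/mol apart, within the allowance; taken as it is, the barrier at B3LYP-D3(BJ)/def2-SVP misses that at B3LYP-D3(BJ)/def2-TZVP by 1.5 kcal/mol; this step is one of the 59 steps counted.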